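The bonds to make and break can be read straight off the drawing: `C[Si](C)(C)CC[c:6]1[n:4][n:3][n:1](C)[n:5]1>>C[Si](C)(C)CC[C:6]#[N+:5][N-:1]C.[N:3]#[N:4]`. Two bonds break, C6-N4 and N1-N3, and no bond forms between atoms that start apart. Walk round the ring of the starting material, `C[n:1]1[n:3][n:4][c:6](CC[Si](C)(C)C)[n:5]1`, and you pass five atoms: C6, N4, N3, N1 and N5, then back to C6. That is one carbon and four nitrogens, a tetrazole. C6 carries the side chain, two carbons ending in the trimethylsilyl group. N1 carries the methyl group and is bonded to N3 and N5. N3 and N4 are bonded to each other, and neither bears a substituent.

Now cut C6-N4 and N1-N3, and the ring comes apart into two parts. One part is N3 and N4, which leave as dinitrogen, `[N:3]#[N:4]`, drawn with a triple bond between them. The other part keeps C6, N5 and N1 as an open chain, with the side chain at one end and the methyl group at the other: `C[N-:1][N+:5]#[C:6]CC[Si](C)(C)C`. C6-N5 is drawn as a triple bond there, with a positive charge on N5 and a negative charge on N1, a nitrile imine. Check the neighbours atom by atom. C6 starts with three neighbours and ends with two. N4 starts bonded to C6 and N3 and ends bonded to N3 alone. N3 gives up N1 and keeps N4. N5 stays bonded to both C6 and N1. The tetrazole carries no formal charge as drawn, and neither does dinitrogen. The drawing has one molecule on the left and two on the right, and the silicon end of the chain is untouched. What a chemist wants from a calculation here is the height of the barrier for this ring opening.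

No structure was relaxed in a solvent: each number there rests on single points at the gas-phase geometries and is set against the gas phase; energies are electronic, at B3LYP-D3(BJ)/def2-SVP, the barrier counted from the minimum at the reactant end of the path; 0.5 kcal/mol or less counts as about the same. For the ring opening of the tetrazole, the calculation gives a barrier of 45.1 kcal/mol in the gas phase. For acetonitrile, the conductor-like model raises the barrier by 2.6 kcal/mol; SMD raises it by 3.6 kcal/mol. For toluene, the conductor-like model raises the barrier by 1.5 kcal/mol; SMD raises it by 2.3 kcal/mol. Of the two solvents in the conductor-like model, acetonitrile gives the higher barrier, by 1.1 kcal/mol. Charges are IAO charges. The labelled atoms are the ring carbon C6 and the ring nitrogens N1, N3, N4 and N5; C6-N4 and N1-N3 break at them, and C6-N5 and N3-N4 are drawn as triple bonds in the products. The labelled atoms bear 0.47 e less charge, whatever its sign, at the transition state than at the reactant end of the path. In every 100 steps computed alike whose labelled atoms bear over 0.10 e less charge, signs aside, at the transition state, acetonitrile in the conductor-like model lowers the barrier in 31, raises it in 34 and leaves it about the same in 35: this step belongs to the 34 with the higher barrier; in SMD acetonitrile raises this step's barrier.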